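Let me start from what is drawn. The reaction is `c1ccc([N+:5](=[CH2:7])[O-:3])cc1.FC(F)(F)C[C:8]#[CH:1]>>FC(F)(F)C[C:8]1=[CH:1][O:3][N:5](c2ccccc2)[CH2:7]1`. One partner is `[CH2:7]=[N+:5]([O-:3])c1ccccc1`, with a phenyl group on N5, two hydrogens on C7 and a formal negative charge on O3. The other partner is a terminal alkyne, with one hydrogen on C1 and a side chain on C8. I see two new bonds. C7-C8 forms. O3-C1 forms. The product is a ring of five atoms.

Now the change. The second member is `c1ccc([N+:5](=[CH2:7])[O-:3])cc1.FC[C:8]#[CH:1]>>FC[C:8]1=[CH:1][O:3][N:5](c2ccccc2)[CH2:7]1`. The phenyl-bearing partner stays the same. In the trifluoromethyl member, the methylene on C8 carries a trifluoromethyl group. In the fluoro member, that same carbon carries a single fluorine. I place the change one saturated carbon away from C8, on no atom that gains a bond.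

What would one expect from that? The forecaster reasoned that a pull through the methylene should help the alkyne react. The forecaster reasoned, probably mistakenly, that the trifluoromethyl group should pull harder than the single fluorine; by the usual inductive constants, fluorine pulls at least as hard. It expected the saturated carbon to damp that pull strongly. It also expected the larger group to add a small penalty near N5. The forecaster expected the trifluoromethyl member to have the marginally lower barrier, and it judged the two effectively the same.

The setting, unless another is named: electronic energy, ωB97M-V/def2-TZVP//B3LYP-D3(BJ)/def2-SVP, the gas phase, with a barrier measured from the separated molecules. On the ordering of the two barriers: the blind forecast that the two barriers would come out about the same does not hold: the barrier in electronic energy above the separated molecules at ωB97M-V/def2-TZVP//B3LYP-D3(BJ)/def2-SVP in the gas phase for the trifluoromethyl member, 10.2 kcal/mol, is higher than that for the fluoro member, 8.5 kcal/mol. The blind forecast of 0.4 kcal/mol for the gap between the two barriers in electronic energy above the separated molecules at ωB97M-V/def2-TZVP//B3LYP-D3(BJ)/def2-SVP in the gas phase came out 1.3 kcal/mol too small. From one member to the other, the barrier in electronic energy above the separated molecules at ωB97M-V/def2-TZVP//B3LYP-D3(BJ)/def2-SVP in the gas phase of the trifluoromethyl member lies 1.7 kcal/mol above that of the fluoro member.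

I write that down and turn to the transition states. I ask about C7-C8 now, at the carbon that bears the changed side chain, then O3-C1 at the terminal carbon. The trifluoromethyl member shows 2.22 Å for C7-C8 and 2.14 Å for O3-C1 at the transition state of the trifluoromethyl member. The fluoro member shows 2.20 Å for C7-C8 and 2.11 Å for O3-C1 at the transition state of the fluoro member.

How far has each bond come? By bond order is meant the Wiberg bond order in the IAO basis, at B3LYP-D3(BJ)/def2-SVP. At the transition state of the trifluoromethyl member, C7-C8 and O3-C1 are about equally far along. C7-C8 and O3-C1 are about equally far along at the transition state of the fluoro member. Side by side, the two members are about the same in the C7-C8 distance, the share of its change in bond order that C7-C8 has made and the share of its change in bond order that O3-C1 has made, all at the transition state. Along the path, the transition state is early in both members.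

Where does the step end? The reaction energy in electronic energy between the separate, relaxed molecules of the two sides at ωB97M-V/def2-TZVP//B3LYP-D3(BJ)/def2-SVP in the gas phase for the fluoro member, -55.5 kcal/mol, is lower than that for the trifluoromethyl member, -54.2 kcal/mol.

One more look at the two barriers. The barrier in electronic energy above the separated molecules at B3LYP-D3(BJ)/def2-SVP in the gas phase for the fluoro member, 2.4 kcal/mol, is lower than that for the trifluoromethyl member, 4.4 kcal/mol.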